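`O=[c:8]1[o:2][n:6][c:7](-[c:4]2ccccc2Cc2ccccc2)[o:3]1>>O=[C:8]=[O:2].c1ccc(Cc2cccc[c:4]2[N:6]=[C:7]=[O:3])cc1`

`O=[c:8]1[o:2][n:6][c:7](-[c:4]2ccccc2C(F)(F)F)[o:3]1>>O=[C:8]=[O:2].FC(F)(F)c1cccc[c:4]1[N:6]=[C:7]=[O:3]`

Each of the two reactions drawn here, read from left to right, is a loss of carbon dioxide from a dioxazolone to an isocyanate (the Lossen type).

The single change between the two structures is one group on the benzene ring: the benzyl member carries a benzyl group, a methylene carbon joined to a phenyl ring, and the trifluoromethyl member carries a trifluoromethyl group, a carbon bearing three fluorine atoms. Each reactant contains a five-membered heterocycle with two ring oxygens, one ring nitrogen and two ring carbons. In this ring, C8 is a carbonyl carbon bonded to O2 and O3, O2 is bonded to N6, N6 is double-bonded to C7, and C7 is bonded to O3. C7 also carries the benzene ring through C4. The changed group stands on the ring carbon next to C4, so it sits beside a reacting atom and is not on one. In both reactions, C4-N6 forms, while C4-C7, N6-O2 and C8-O3 break. C7-O3 rises to a double bond. O2-C8 rises to a double bond. C8 departs with O2 and its carbonyl oxygen as carbon dioxide, a product common to both reactions. The other product is an aryl isocyanate in which N6, C7 and O3 make up the isocyanate group, with N6 bonded to C4. The benzyl or trifluoromethyl group stays on the neighbouring ring carbon.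

Both members' barriers are counted from the reactant at its lowest located minimum; two barriers that lie 1.0 kcal/mol or less apart count as too close to call; the barriers are told in electronic energy, in the gas phase; the geometries come from B3LYP-D3(BJ)/def2-SVP for both levels.

At B3LYP-D3(BJ)/def2-SVP one finds a barrier of 38.3 kcal/mol for the benzyl member and of 39.5 kcal/mol for the trifluoromethyl member; the benzyl member's is the lower by 1.2 kcal/mol.

The benzyl member comes to a barrier of 35.0 kcal/mol at B3LYP-D3(BJ)/def2-TZVP, the trifluoromethyl member to one of 35.2 kcal/mol: the two lie 0.2 kcal/mol apart, too close to call.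

The barriers move by -3.3 kcal/mol for the benzyl member and by -4.3 kcal/mol for the trifluoromethyl member between B3LYP-D3(BJ)/def2-SVP and B3LYP-D3(BJ)/def2-TZVP; the gap between the two, counted as the trifluoromethyl member's barrier less the benzyl member's, changes from +1.2 kcal/mol to +0.2 kcal/mol, by 1.0 kcal/mol.

Taking the counted pairs of the class together, 269 pairs of 190 reactions, by size, the median move is 4.1 kcal/mol for a barrier and 0.1 kcal/mol for a gap, and eight gaps of ten move by 0.3 kcal/mol or less; 63 of the pairs have a gap that is called at B3LYP-D3(BJ)/def2-SVP: at B3LYP-D3(BJ)/def2-TZVP the order is kept in 49 of these, turned round in none and too close to call in 14; this pair is among those counted.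

Where a further pair of the class comes in, take the gap at B3LYP-D3(BJ)/def2-SVP as the estimate of the gap at B3LYP-D3(BJ)/def2-TZVP, usually to within 0.3 kcal/mol; against a gap's 0.1 kcal/mol, a barrier's own median move is 4.1 kcal/mol: twice as much or more; what is counted is how the change of level carries through a pair, not the error of either level.

Here the gap moves by 1.0 kcal/mol and so lies beyond the 0.3 kcal/mol that eight of ten keep; and the order that is called at B3LYP-D3(BJ)/def2-SVP cannot be called at B3LYP-D3(BJ)/def2-TZVP.

How often such an estimate holds was counted on some computed cases of the class; for further cases it may hold less often.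

B3LYP-D3(BJ)/def2-TZVP puts the barriers too low: on the same geometries ωB97M-V/def2-TZVP gives 42.7 kcal/mol for the benzyl member and 42.5 kcal/mol for the trifluoromethyl member.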